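`Fc1c(F)c(F)c(/[CH:4]=[S+:6]/[O-:7])c(F)c1F.CS[CH:2]=[CH2:3]>>CS[C@H:2]1[C@H:4](c2c(F)c(F)c(F)c(F)c2F)[S:6][O:7][CH2:3]1`

`Clc1ccc(/[CH:4]=[S+:6]/[O-:7])cc1.CS[CH:2]=[CH2:3]>>CS[C@@H:2]1[C@@H:4](c2ccc(Cl)cc2)[S:6][O:7][CH2:3]1`

One class holds both reactions shown: taken from left to right as drawn, either one is a 1,3-dipolar cycloaddition of a sulfine (a thiocarbonyl oxide) to an alkene.

The single change between the two reactions is the group on C4: the pentafluorophenyl member carries a benzene ring with fluorine on all five free positions, the 4-chlorophenyl member a benzene ring with one chlorine opposite the point of attachment and hydrogen on the other four. Each left-hand side holds two molecules. One is the sulfine, in which C4 is double-bonded to S6 and S6 is joined to O7, with a formal positive charge on S6 and a formal negative charge on O7. The other is the alkene, whose double bond joins C2, which bears the methylthio group, to the methylene end C3. Each right-hand side holds one neutral molecule, with a ring of five atoms running C4, C2, C3, O7, S6 and back to C4. In both members the right-hand side has two bonds that the left-hand side lacks: C4-C2 and O7-C3. No bond is gone entirely: C4-S6 drops to a single bond, and C2-C3 drops to a single bond. The changed group stands on C4 on each side, bonded directly through one of its ring carbons, so it sits on an atom whose bonds change.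

Neither the kind of energy nor the medium changes: each number is an electronic reaction energy in the gas phase; reaction energies are ranked with their signs, the more negative being the lower, and not ranked at 1.0 kcal/mol or less apart; a reaction energy is, for both members, the difference between the separate, relaxed molecules of the two sides, left-hand side subtracted from right-hand side; structures are not part of the comparison: reactants and products are those optimised at B3LYP-D3(BJ)/def2-SVP for both levels. Taken at M06-2X/def2-TZVP, the reaction energy is -32.3 kcal/mol in the pentafluorophenyl member's case and -34.5 kcal/mol in the 4-chlorophenyl member's, so that the 4-chlorophenyl member lies 2.2 kcal/mol lower. The pentafluorophenyl member's reaction energy at ωB97M-V/def2-TZVP amounts to -32.9 kcal/mol, the 4-chlorophenyl member's to -34.9 kcal/mol; the two differ by 2.0 kcal/mol, with the 4-chlorophenyl member the lower. Subtracting the pentafluorophenyl member's reaction energy from the 4-chlorophenyl member's gives the energy of a formal exchange: the 4-chlorophenyl member's reaction forwards, the pentafluorophenyl member's backwards. Putting ωB97M-V/def2-TZVP in place of M06-2X/def2-TZVP shifts the pentafluorophenyl member's reaction energy by -0.6 kcal/mol and the 4-chlorophenyl member's by -0.4 kcal/mol; the difference reads -2.2 kcal/mol at M06-2X/def2-TZVP and -2.0 kcal/mol at ωB97M-V/def2-TZVP and so changes by 0.2 kcal/mol. In this class, where 480 pairs of 376 reactions are counted, one reaction energy shifts by 0.6 kcal/mol and a pair's difference by 0.3 kcal/mol (median sizes); in eight pairs out of ten the difference changes by 0.7 kcal/mol at most; ranking is possible at M06-2X/def2-TZVP for 354 pairs: at ωB97M-V/def2-TZVP the ranking comes out the same in 334, opposite in none, too close to call in 20; this pair is part of that count. For a pair of the class that was not counted, no correction is applied: the difference at M06-2X/def2-TZVP is taken over at ωB97M-V/def2-TZVP, and eight times out of ten that misses by 0.7 kcal/mol or less; in 334 of the 354 ranked pairs the lower member stays the same; the 0.3 kcal/mol of a difference compares with 0.6 kcal/mol for a reaction energy on its own: at least double; agreement between the two settings is counted; the accuracy of either level is a separate matter. Carried over unchanged, this pair's difference would be off by 0.2 kcal/mol, within the 0.7 kcal/mol allowed; and the 4-chlorophenyl member keeps the lower reaction energy from M06-2X/def2-TZVP to ωB97M-V/def2-TZVP.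

How often such an estimate holds was counted on some computed cases of the class; for further cases it may hold less often.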